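A: Take `CC(=O)c1cc[c:3]([O:4]C)[c:7](-[n:9]2[cH:1]nc3c(Cl)nc[n:8][c:5]32)[cH:10]1`, molecule A. From the methyl ketone at its far end, step onto the benzene ring, pass C10 and land on C7, where N9 is attached. N9 belongs to the five-membered half of a fused pair of rings, and the six-membered half carries a chlorine atom.

B: Now `COc1c[cH:16][c:14](-[c:18]2[cH:11]cc(OC)c3[c:15]2[C@H:13](NC(=O)C(F)(F)F)CC3=O)[c:12](OC)c1OC`, molecule B. Begin at the trifluoroacetyl amide and go through its nitrogen to the carbon holding H13. That carbon lies in a five-membered ketone ring fused to a benzene ring, and it is bonded to C15. From C15 the path steps to C18, and C18 is bonded to C14 of a second benzene ring, which bears three methoxy groups.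

A: Both axes link rings directly, with no atom between them. At N9-C7 a ring nitrogen meets a benzene carbon, while at C18-C14 two benzene carbons meet.

B: Each shows a biaryl-type turn through the plane.

A: Where do the numbers come from?

B: The neural network potential OrbMol v2 provided the coordinates and energies.

A: What flanks the axis in the first drawing?

B: Of the four atoms beside the axis of molecule A, C1 bears a hydrogen, C5 belongs to a fused ring, C10 bears a hydrogen and C3 bears a methoxy group. In the flat form of molecule A C5 lines up with C10, and C1 with C3.

A: And the path of the turn?

B: The twist of one ring against the other of molecule A goes from about 50° in the starting form to 0° at the top of the barrier and to about 50° in the final form. Where C5 of molecule A passes C10, N8···H10 closes to 2.09 Å at the top of the barrier. Where C1 of molecule A passes C3, H1···O4 closes to 2.04 Å at the top of the barrier.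

A: What flanks the axis in the second drawing?

B: Of the four atoms beside the axis of molecule B, C11 bears a hydrogen, C15 belongs to a fused ring, C16 bears a hydrogen and C12 bears a methoxy group. At the top of the barrier C15 of molecule B faces C16 and C11 faces C12.

A: And its path?

B: The twist of one ring against the other of molecule B moves from about 60° through 1° at the top of the barrier to about 70°. On the edge where C15 of molecule B faces C16, the closest contact at the top of the barrier is H13···H16 at 1.75 Å.

A: What does each turn cost?

B: Gas-phase electronic energy is meant, measured from the starting minimum. The turn needs a 3.7 kcal/mol barrier for molecule A and a climb of 12.0 kcal/mol to the saddle point for molecule B.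

A: A single starting conformer stands behind each barrier. The end minus the start of molecule A comes to 0.0 kcal/mol, and the two count as level. The end minus the start of molecule B comes to 0.2 kcal/mol, and the two count as level.

B: The potential imitates ωB97M-V with def2-TZVPD.

A: What does the bond itself do in the first drawing?

B: N9-C7 of molecule A is 1.42 Å in the starting form, 1.43 Å at the top of the barrier and 1.42 Å in the final form. The angle C5-N9-C7 of molecule A stays at 127° throughout.

A: How many routes were traced?

B: Each molecule has a single located saddle point here, and others may exist.

A: How do the two turns compare?

B: The barrier of molecule B is 8.3 kcal/mol higher than that of molecule A.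

A: Look again at the ring sizes: N9 sits in a five-membered ring, C18 in a six-membered ring.

B: These are different molecules, so a gap in barrier need not come from the axis alone.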